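Question: which bonds have to be made and broken at the labelled atoms in `N#CC[C:4]1=[CH:9][C@@H:2](c2ccccc2)[N:3]=[N:5][CH2:1]1>>N#CC[C:4](/[CH:9]=[CH:2]/c1ccccc1)=[CH2:1].[N:3]#[N:5]`, and what does each of those atoms bear on either side?

The step drawn here, read from left to right, is a retro-Diels-Alder loss of dinitrogen from a 3,6-dihydropyridazine to a diene.

C2-N3 and C1-N5 break. No pair of atoms that stands apart in the reactant becomes bonded in the products, so the remaining changes are changes of bond order between atoms already linked. C2-C9 rises to a double bond, C4-C1 rises to a double bond, C9-C4 drops to a single bond, and N5-N3 goes from the double bond of the ring to the triple bond of dinitrogen.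

The reactant is one neutral molecule built on a six-membered ring, which runs C1, C4, C9, C2, N3, N5 and back to C1. Two of its ring atoms are nitrogens, N3 and N5, and neither bears hydrogen or a substituent. N3 is bonded to C2, and N5 is bonded to C1. C1 is a methylene carbon with two hydrogens. C2 bears one hydrogen and a phenyl group, and it is the one stereocentre of the reactant. C9 bears one hydrogen and is doubly bonded to C4. C4 bears a cyanomethyl group, whose methylene stands between C4 and the cyano group. The phenyl group and the cyanomethyl group keep all their bonds.

The products are two neutral molecules: dinitrogen and an open-chain diene in which the ring is gone. The new double bonds of the diene are C4-C1, with C1 as a terminal methylene, and C2-C9, drawn trans, with C2 bearing its hydrogen and phenyl group and no longer a stereocentre.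

Counted from the reactant at its lowest located minimum; in this class one molecule passes through the saddle point; all at B3LYP-D3(BJ)/def2-SVP, geometries and harmonic frequencies too, as an ideal gas at 298.15 K and 1 atm. From electronic to Gibbs free energy a barrier adds three changes: zero-point energy, thermal enthalpy, and entropy times minus the temperature. In electronic energy 7.5 kcal/mol, in free energy 5.1 kcal/mol: this reaction's correction comes to -2.4 kcal/mol. By itself the entropy term is -0.7 kcal/mol: on one molecule's way to the saddle point, translation and nearly all rotation stay as they were. In the 337 reactions counted for this class the median correction is -1.9 kcal/mol, four in five from -2.3 kcal/mol to -1.3 kcal/mol; here it lies under that range. For a further reaction of the class: its electronic barrier less 1.9 kcal/mol, margin 0.6 kcal/mol: enough in at least four of five counted reactions. For this reaction the median correction gives 5.6 kcal/mol, the computed barrier 5.1 kcal/mol: a gap of 0.5 kcal/mol, inside the margin; the margin is the longer of that range's two sides from the median, so a reaction beyond the end nearer the median can still lie inside it.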